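`C[N:2]=[CH2:8].C=C(C)[CH:5](C)[NH2:3]`

Two bonds have to form here, C8-H5 and N2-H3, and two have to break, C5-H5 and N3-H3. On top of that, C5-N3 rises to a double bond and C8-N2 drops to a single bond. Who takes the hydrogens? You can read that straight off the structures: `[CH2:8]=[N:2]C` takes up the former H3 on N2 and the former H5 on C8. Who gives them? That is `C=C(C)[CH:5](C)[NH2:3]`, which hands over H3 from N3 and H5 from C5 and leaves as `[H]/[N:3]=[C:5](/C)C(=C)C`, while the other molecule leaves as `C[NH:2][CH3:8]`. At the saddle point, the reacting atoms N2, C8, H5, C5, N3 and H3 form a ring of six atoms.

Where do the structures come from? The saddle point and the minima on both sides were optimised at B3LYP-D3(BJ)/def2-SVP, and every other level you meet today is a single point on those geometries. Now keep three questions in mind. How far does the barrier differ from level to level? What is the barrier at each level? And what does the reaction energy come to at each?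

For everything that comes now, the level is B3LYP-D3(BJ)/def2-SVP in the gas phase and the energies are given in electronic energy, unless something else is named; a barrier is counted from the separated molecules.

Start with the shifts, and take the dispersion term first. At B3LYP-D3(BJ)/def2-SVP, in electronic energy, the D3(BJ) dispersion term lowers the barrier, counted from the separated molecules, by 6.7 kcal/mol. And what about the step to ωB97M-V/def2-TZVP? Set against B3LYP-D3(BJ)/def2-SVP, ωB97M-V/def2-TZVP//B3LYP-D3(BJ)/def2-SVP raises the barrier, counted from the separated molecules, by 12.4 kcal/mol, both in electronic energy in the gas phase.

So much for the shifts. What are the barriers themselves? Keeping the structures of the saddle point and of the minima on both sides as B3LYP-D3(BJ)/def2-SVP gave them, the barrier in electronic energy above the separated molecules in the gas phase is 26.1 kcal/mol at B3LYP-D3(BJ)/def2-SVP, 32.8 kcal/mol at B3LYP/def2-SVP and 38.5 kcal/mol at ωB97M-V/def2-TZVP.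

Now compare the two sides of the reaction, each as separate, relaxed molecules. Where do the products lie against the reactants? The calculation gives a -6.2 kcal/mol reaction energy in electronic energy between the separate, relaxed molecules of the two sides at B3LYP-D3(BJ)/def2-SVP in the gas phase. Next comes a -6.4 kcal/mol reaction energy in electronic energy between the separate, relaxed molecules of the two sides at B3LYP/def2-SVP//B3LYP-D3(BJ)/def2-SVP in the gas phase. For the third of the levels, you have a -4.8 kcal/mol reaction energy in electronic energy between the separate, relaxed molecules of the two sides at ωB97M-V/def2-TZVP//B3LYP-D3(BJ)/def2-SVP in the gas phase.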